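At the reactant end of the path two molecules lie side by side in a complex, with every bond still as drawn: `[H]/[N:1]=[N:7]\[C:8](C)=[N:5]\[H]` and ammonia, `[NH3:3]`. The partner of ammonia carries a chain of four heavy atoms, N1, N7, C8 and N5, in which N1 and N7 share a double bond, C8 and N5 share another, and C8 also bears a methyl group. The product is `C/[C:8](=[N:7]/[NH:1][NH2:3])[NH2:5]`. Comparing the two sides shows what must happen. The ammonia nitrogen N3 becomes attached to the terminal nitrogen, so that N1-N3 forms. The hydrogen H3 leaves N3, so that N3-H3 breaks, and it arrives at the other end of the chain, where N5-H3 forms. Within the chain, N1-N7 drops to a single bond, C8-N7 rises to a double bond, and C8-N5 drops to a single bond. The reacting atoms N1, N7, C8, N5, H3 and N3 form a ring of six atoms at the transition state.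

Three questions are open. Do the nitrogen-nitrogen bond and the hydrogen transfer proceed in a definite order? Where on the path does the transition state lie? How high is the barrier?

Two conventions apply throughout: the bond orders are of Wiberg's kind, in the IAO basis, and the level is B3LYP-D3(BJ)/def2-SVP in the gas phase and the energies are given in electronic energy, unless something else is named; a barrier is counted from the complex of the two partners.

The place to look on the way up is the pair of contacts at the two ends of the chain, set against the bond that still holds H3 on the ammonia nitrogen. In the calculation, at 26% of the stretch of the path in which the bonds change the electronic energy at B3LYP-D3(BJ)/def2-SVP in the gas phase is 15.5 kcal/mol above the complex of the two partners, with N5-H3 at 1.88 Å (bond order 0.09), N1-N3 at 2.06 Å (0.29), N3-H3 at 1.03 Å (0.83).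

The sequence of events is the next matter. As for the heavy-atom bond and the arrival of the hydrogen, along the path N1-N3 changes before N5-H3. The two bonds to H3 are treated by a separate statement: along the path N3-H3 and N5-H3 change together.

The location of the saddle point can then be given: the transition state lies at 63% of the stretch of the path in which the bonds change. The profile itself yields a barrier in electronic energy above the complex of the two partners at B3LYP-D3(BJ)/def2-SVP in the gas phase that comes to 23.1 kcal/mol. A single-point evaluation on the same geometries returns a barrier in electronic energy above the complex of the two partners at ωB97M-V/def2-TZVP//B3LYP-D3(BJ)/def2-SVP in the gas phase that comes to 27.8 kcal/mol. Both values are model estimates.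

Beyond the saddle point, attention shifts to H3 and to which of its two nitrogen neighbours now holds it, along with the length reached by the new nitrogen-nitrogen link. Near the product end, at 99% of the stretch of the path in which the bonds change the electronic energy at B3LYP-D3(BJ)/def2-SVP in the gas phase is 3.9 kcal/mol above the complex of the two partners, with N5-H3 at 1.03 Å (bond order 0.78), N1-N3 at 1.50 Å (0.97), N3-H3 at 1.72 Å (0.13).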